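A: Here is the step: `CC(=O)OC[C:6]1([C:2](=[O:1])[N-:7][Cl:8])CC1>>CC(=O)OC[C:6]1([N:7]=[C:2]=[O:1])CC1.[Cl-:8]`. C6-N7 forms, C6-C2 breaks and N7-Cl8 breaks.

B: Walk me through the atoms before any energy comes in.

A: C2 is the carbonyl carbon, double-bonded to O1 and single-bonded to N7. N7 carries the chlorine Cl8 and the negative formal charge. C6 bears C2, a methylene with the ester group, and two ring methylenes. The ring in the drawing has three carbons.

B: And what has to happen to those atoms?

A: C6 leaves C2 and ends on N7, and Cl8 leaves as an anion that takes over the negative charge. C2-N7 rises to a double bond. C2 ends with two double bonds, one to N7 and one to O1. The ester group is drawn alike on both sides.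

B: So what do we call this?

A: The step drawn here, read from left to right, is a Hofmann rearrangement of an N-haloamide anion to an isocyanate and a halide ion.

B: What stays open? How high is the saddle point that carries these changes? Does that height read the same from one method to the next? What does the surrounding medium do to it?

A: One convention comes first: unless something else is named, an energy here is an electronic energy at ωB97M-V/def2-TZVP on geometries from B3LYP-D3(BJ)/ma-def2-SVP (with p functions on hydrogen) in a conductor-like polarizable continuum model of water and a barrier is counted from the reactant at its lowest located minimum; the geometries were optimised in that medium too.

B: And the height?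

A: The calculation finds a 21.8 kcal/mol barrier above the reactant at its lowest located minimum, in electronic energy at ωB97M-V/def2-TZVP//B3LYP-D3(BJ)/ma-def2-SVP (with p functions on hydrogen) in a conductor-like polarizable continuum model of water.

B: Keep the geometries and swap the energy method. What then?

A: In the calculation, level after level on the same structures (the saddle point and the minima on both sides, from B3LYP-D3(BJ)/ma-def2-SVP (with p functions on hydrogen)), the barrier in electronic energy above the reactant at its lowest located minimum in a conductor-like polarizable continuum model of water reads 15.1 kcal/mol at B3LYP-D3(BJ)/ma-def2-SVP (with p functions on hydrogen), 22.0 kcal/mol at M06-2X/def2-TZVP, 21.2 kcal/mol at ωB97X-D/def2-TZVP and 21.8 kcal/mol at ωB97M-V/def2-TZVP.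

B: Now the medium. What does it do to the height of the saddle point?

A: Going from the gas phase to a conductor-like polarizable continuum model of dichloromethane at B3LYP-D3(BJ)/ma-def2-SVP (with p functions on hydrogen), both on the geometries optimised in a conductor-like polarizable continuum model of water, in electronic energy, lowers the barrier, counted from the reactant at its lowest located minimum, by 5.7 kcal/mol.

B: And the next medium?

A: For the second case, going from the gas phase to a conductor-like polarizable continuum model of acetonitrile at B3LYP-D3(BJ)/ma-def2-SVP (with p functions on hydrogen), both on the geometries optimised in a conductor-like polarizable continuum model of water, in electronic energy, lowers the barrier, counted from the reactant at its lowest located minimum, by 6.7 kcal/mol.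

B: And the medium of the geometries themselves?

A: For the third case, going from the gas phase to a conductor-like polarizable continuum model of water at B3LYP-D3(BJ)/ma-def2-SVP (with p functions on hydrogen), both on the geometries optimised in a conductor-like polarizable continuum model of water, in electronic energy, lowers the barrier, counted from the reactant at its lowest located minimum, by 6.9 kcal/mol.

B: Where does the step lead?

A: The path ends with a reaction energy of -39.4 kcal/mol between the minima at the two ends of the path, in electronic energy at ωB97M-V/def2-TZVP//B3LYP-D3(BJ)/ma-def2-SVP (with p functions on hydrogen) in a conductor-like polarizable continuum model of water. The path also carries a reaction energy of -46.7 kcal/mol between the minima at the two ends of the path, in electronic energy at B3LYP-D3(BJ)/ma-def2-SVP (with p functions on hydrogen) in a conductor-like polarizable continuum model of water.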